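I look at the ends of the two molecules as drawn. The diene is `Br/[CH:7]=[CH:6]/[CH:9]=[CH2:2]`. Its chain runs C7, C6, C9, C2. Bromine sits on C7. C2 is a bare methylene end. The dienophile is `COC(=O)[C:8](CO)=[CH2:1]`. Its double bond joins C8 and C1. C8 carries two groups, the ester group and a hydroxymethyl group. C1 is a bare methylene end. Each molecule has one substituted end and one bare end.

Two bonds must form, one at each end of the diene. That gives a fork. The meta pairing joins C2 to C8 and C7 to C1: `Br/[CH:7]=[CH:6]/[CH:9]=[CH2:2].COC(=O)[C:8](CO)=[CH2:1]>>COC(=O)[C@@:8]1(CO)[CH2:2][CH:9]=[CH:6][C@@H:7](Br)[CH2:1]1`. The ortho pairing joins C2 to C1 and C7 to C8: `Br/[CH:7]=[CH:6]/[CH:9]=[CH2:2].COC(=O)[C:8](CO)=[CH2:1]>>COC(=O)[C@@:8]1(CO)[C@@H:7](Br)[CH:6]=[CH:9][CH2:2][CH2:1]1`. Each pairing splits again. In endo the ester group points towards the diene's two inner carbons, and in exo it points away from them. That makes four paths: endo meta, exo meta, exo ortho, endo ortho.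

The rest of the bookkeeping is common to all four. C9-C6 rises to a double bond. C2-C9 drops to a single bond. C6-C7 drops to a single bond. C8-C1 drops to a single bond. Every product carries a six-membered ring.

From the structures alone, what would the order be? The forecaster reasoned that C2 would be the nucleophilic end of the diene. It reasoned that C1 would be the electrophilic site of the dienophile. The forecaster argued that the ortho paths would pair those two ends and let C7-C8 close late. It thought that the meta paths would force the tight bond to be C2-C8, at the carbon that becomes quaternary. The forecaster judged that both ortho paths would lie below both meta paths. It thought that the endo ester would gain some overlap with the developing pi system. It thought that endo would come in below exo within each pair. The forecaster expected that the barriers would rise in the order endo ortho, exo ortho, endo meta, exo meta.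

The setting, unless another is named: electronic energy, ωB97M-V/def2-TZVP//B3LYP-D3(BJ)/def2-SVP, the gas phase, with a barrier measured from the separated molecules. The blind forecast that the barriers would rise in the order the endo ortho path, the exo ortho path, the endo meta path and the exo meta path stays open: the calculation does not settle it: in rising order of the barrier in electronic energy above the separated molecules at ωB97M-V/def2-TZVP//B3LYP-D3(BJ)/def2-SVP in the gas phase: the endo ortho path, 17.4 kcal/mol, and the exo meta path, 17.9 kcal/mol, and the exo ortho path, 17.9 kcal/mol, and the endo meta path, 18.4 kcal/mol, about the same.

Across the series I count a range of 1.0 kcal/mol between the lowest and the highest value of the barrier in electronic energy above the separated molecules at ωB97M-V/def2-TZVP//B3LYP-D3(BJ)/def2-SVP in the gas phase in the series. Now I set the two ortho paths side by side. The barrier in electronic energy above the separated molecules at ωB97M-V/def2-TZVP//B3LYP-D3(BJ)/def2-SVP in the gas phase of the endo ortho path and that of the exo ortho path lie 0.5 kcal/mol apart, which counts as about the same. The endo ortho path and the exo ortho path lie too close to name a winner.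

Next I go to the saddle points themselves. The bond orders are of Wiberg's kind, in the IAO basis and the charges are IAO charges, at B3LYP-D3(BJ)/def2-SVP. C2-C8 and C7-C1 form in both meta paths. I take endo meta. C2-C8 at the transition state of the endo meta path, 2.43 Å, is longer than C7-C1, 2.12 Å. At the transition state of the endo meta path, C7-C1 is further along than C2-C8. Now exo meta. C7-C1 at the transition state of the exo meta path, 2.14 Å, is shorter than C2-C8, 2.42 Å. The forecaster's guess that C2-C8 would be the tight bond does not hold in either meta path.

C2-C1 and C7-C8 form in both ortho paths. I take exo ortho. C7-C8 at the transition state of the exo ortho path, 2.57 Å, is longer than C2-C1, 2.05 Å. At the transition state of the exo ortho path, C7-C8 is less advanced than C2-C1. Now endo ortho. C2-C1 at the transition state of the endo ortho path, 1.97 Å, is shorter than C7-C8, 2.71 Å. At the transition state of the endo ortho path, C7-C8 is less advanced than C2-C1.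

Where on the path do these saddle points stand? The transition state is early in all four paths.

I read the same four saddle points once more. The endo meta path has a 10.3 kcal/mol barrier in electronic energy above the separated molecules at B3LYP-D3(BJ)/def2-SVP in the gas phase on the endo meta path. The exo meta path has a 10.2 kcal/mol barrier in electronic energy above the separated molecules at B3LYP-D3(BJ)/def2-SVP in the gas phase on the exo meta path. The exo ortho path has a 9.0 kcal/mol barrier in electronic energy above the separated molecules at B3LYP-D3(BJ)/def2-SVP in the gas phase on the exo ortho path. The endo ortho path has a 7.8 kcal/mol barrier in electronic energy above the separated molecules at B3LYP-D3(BJ)/def2-SVP in the gas phase on the endo ortho path.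

I close on the products. In rising order of the reaction energy in electronic energy between the separate, relaxed molecules of the two sides at ωB97M-V/def2-TZVP//B3LYP-D3(BJ)/def2-SVP in the gas phase: the endo meta path, -48.6 kcal/mol, and the endo ortho path, -48.0 kcal/mol, and the exo ortho path, -47.8 kcal/mol, and the exo meta path, -47.6 kcal/mol, about the same.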